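`O(c1cc2c(cc1-c1ocnc1)c([CH:3]=[O:2])c([nH]2)-c1ccccc1)C.c1(N2[C:1]N3CCCC3=N2)c(cc(C)cc1C)C.CO`

The bonds to read off are C3-C1 and C3-O2, in this reaction: `O(c1cc2c(cc1-c1ocnc1)c([CH:3]=[O:2])c([nH]2)-c1ccccc1)C.c1(N2[C:1]N3CCCC3=N2)c(cc(C)cc1C)C.CO>>C1Cc2n[n+]([c:1]([C@H:3](c3c4c(cc(OC)c(c4)-c4cnco4)[nH]c3-c3ccccc3)[O-:2])n2C1)-c1c(C)cc(cc1C)C.CO`.

The drawing shows an addition of an N-heterocyclic carbene to an aldehyde, with methanol beside the oxygen.

What changes between the two sides? On the left, C3 and C1 are unbonded, and C3 and O2 share a double bond. On the right, C3-C1 is a new bond and C3-O2 has dropped to a single bond. O2 now bears a formal negative charge, and the ring nitrogen with the mesityl group bears a formal positive one.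

Which groups stand at the reacting atoms? The substrate holds a five-membered ring whose nitrogen bears a hydrogen. C3 is the aldehyde carbon, with one hydrogen, and it stands on a carbon of that ring, next to the carbon that carries the phenyl group. The mesityltriazolylidene holds a five-membered ring with three nitrogens, fused to a second five-membered ring. C1 lies between two of those nitrogens: one bears the mesityl group, and the other is shared by both rings.

How close do C3 and C1 come at the saddle point? The optimised structure shows a C3-C1 separation of 2.07 Å at the transition state, beside a C3-C1 separation of 1.53 Å in the path's last minimum.

Here, GFN2-xTB yielded the Wiberg bond orders. How far have the two bonds changed at the saddle point? The computation finds a C3-C1 bond order of 0.37 at the saddle point and a C3-O2 bond order of 1.54.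

Now the energies. Throughout, the measure is gas-phase electronic energy, from the minimum on the reactant side; in that minimum the molecules lie together as one complex. Behind both energies and geometries stands a neural network potential, OrbMol v2. The potential imitates ωB97M-V with def2-TZVPD. A small network trained on similar steps at the potential's target DFT level corrected each electronic energy.

How large is the barrier? The computed step has an activation barrier of 5.3 kcal/mol. A single arrangement and conformer of the partners was followed, and a lower one may exist.

And where does the step come out? For the two sides, the calculation puts a reaction energy of -4.8 kcal/mol from one end of the path to the other, where the products stay together as one complex. Not drawn is a hydrogen bond at all three points, from a hydroxyl hydrogen of the methanol to O2.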